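In `C[Si](C)(C)[C:8]([N:6](C)[CH2:1][CH:5]=[CH2:3])=[CH2:4]>>C[Si](C)(C)/[C:8](=[N:6]/C)[CH2:4][CH2:3][CH:5]=[CH2:1]`, C4-C3 forms and N6-C1 breaks. Read along the reactant, the atoms C4, C8, N6, C1, C5 and C3 make up one open chain with a double bond at each end, C4-C8 at one end and C5-C3 at the other, and N6-C1 is the middle bond of the five that link these atoms. C4 and C3 are both terminal methylene carbons, so the new bond joins the two ends of this chain. C8 carries the trimethylsilyl group, N6 carries a methyl group, and C1 is the methylene carbon that links N6 to the vinyl end. With N6-C1 gone, N6 keeps C8 and the methyl carbon as neighbours, and C1 keeps C5. C8-N6 rises to a double bond, and C1-C5 rises to a double bond. With C4 and C3 joined, C4-C8 drops to a single bond and C5-C3 drops to a single bond. All six changes belong to the same step. At the transition state the reacting atoms form a ring of six atoms, a chair. The product as drawn is an open chain: C8 carries the trimethylsilyl group, a double bond to N6 and a single bond to the methylene carbon C4; C4 is bonded to the methylene carbon C3, C3 is bonded to C5, and C5 carries the terminal double bond to C1. The trimethylsilyl group and the methyl group on N6 stand on the same atoms on both sides of the arrow.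

Energies are electronic, at B3LYP-D3(BJ)/def2-SVP; the barrier is counted from the minimum at the reactant end of the path; each number in a solvent rests on single points at the gas-phase geometries and is set against the gas phase; 0.5 kcal/mol or less counts as about the same. The calculation gives this step a barrier of 35.1 kcal/mol in the gas phase. In the conductor-like model acetonitrile leaves the barrier unchanged to the tenth of a kcal/mol and toluene leaves it unchanged to the tenth of a kcal/mol: both count as about the same as in the gas phase. In SMD acetonitrile raises the barrier by 0.2 kcal/mol and toluene leaves it unchanged to the tenth of a kcal/mol: both count as about the same as in the gas phase. The conductor-like model and SMD lie within 0.5 kcal/mol of each other in the barrier, for each solvent. By charge is meant the IAO charge. The labelled atoms are, as drawn, the five carbons C1, C3, C4, C5 and C8 and the nitrogen N6 of the chain, and at them C4-C3 forms, N6-C1 breaks, C8-N6 rises to a double bond, C1-C5 rises to a double bond, C4-C8 drops to a single bond and C5-C3 drops to a single bond. The labelled atoms bear about as much charge, whatever its sign, at the transition state as at the reactant end of the path. In every 100 steps computed alike whose labelled atoms bear about as much charge, signs aside, at the transition state, acetonitrile in the conductor-like model lowers the barrier in 51, raises it in 16 and leaves it about the same in 33: this step belongs to the 33 with about the same barrier; in SMD acetonitrile leaves this step's barrier about the same.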